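`CC(C)O[C:9](=[CH2:4])[N-:2][N+:5]#[C:1]c1ccccc1`

Trust the drawing for the connections and for nothing else. In the reactant the methylene end C4 is doubly bonded to C9, and C9 also carries the oxygen of the isopropyl ether and N2. N2 bears the formal negative charge, N5 next to it the formal positive charge. N5 is triply bonded to C1, and C1 carries the phenyl ring. Read along the chain, C4 and C1 are its two ends.

The reaction as drawn is `CC(C)O[C:9](=[CH2:4])[N-:2][N+:5]#[C:1]c1ccccc1>>CC(C)O[C:9]1=[N:2][N:5]=[C:1](c2ccccc2)[CH2:4]1`. The step drawn here, read from left to right, is a 1,5-electrocyclisation of an N-vinyl nitrile imine.

The product as drawn holds a five-membered ring of three carbons and two nitrogens, with the phenyl ring and the isopropyl ether oxygen on it. C1-C4 forms and closes that ring. C9-C4 drops to a single bond, and N2-C9 rises to a double bond. C1-N5 is drawn triple in the reactant and double in the product. C4 keeps its two hydrogens.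

That much is bookkeeping; what the atoms do on the way has to be checked. Throughout, the bond orders are of Wiberg's kind, in the IAO basis and the charges are IAO charges. Energies are given in electronic energy at B3LYP-D3(BJ)/def2-SVP in the gas phase, unless something else is named, and a barrier is counted from the minimum at the reactant end of the path. The path has a single stage.

Where on the stretch does the top of the climb lie, and what do C1 and C4 show there? At 29% of the stretch of the path in which the bonds change the electronic energy at B3LYP-D3(BJ)/def2-SVP in the gas phase is 13.5 kcal/mol above the minimum at the reactant end of the path, with C1-C4 at 2.49 Å (bond order 0.28). How far, then, has the bond change itself come at the transition state? Judged by how far the bond change has come at the transition state, 24% (under 40% early, over 60% late), the transition state is early; the per cent of the stretch says where it lies on the way, which is another measure.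

How high is the barrier at the level of the path, and how high at a second level? The climb comes out as a 13.5 kcal/mol barrier in electronic energy above the minimum at the reactant end of the path at B3LYP-D3(BJ)/def2-SVP in the gas phase and as an 11.3 kcal/mol barrier in electronic energy above the minimum at the reactant end of the path at ωB97M-V/def2-TZVP//B3LYP-D3(BJ)/def2-SVP in the gas phase.

At what point of the stretch does C1-C4 pass the midpoint of its change? C1-C4 reaches half of its change at 49% of the stretch of the path in which the bonds change.

Does C1-C4 ever become a real bond, and where does the energy stand once it has? At 96% of the stretch of the path in which the bonds change the electronic energy at B3LYP-D3(BJ)/def2-SVP in the gas phase is 25.2 kcal/mol below the minimum at the reactant end of the path, with C1-C4 at 1.70 Å (bond order 0.94). At 96% of that stretch the path is not yet at its end: the energy there lies 20.6 kcal/mol above the minimum at the product end of the path. The calculation finds a reaction energy in electronic energy between the minima at the two ends of the path at B3LYP-D3(BJ)/def2-SVP in the gas phase that comes to -45.8 kcal/mol. This step's reaction energy is better taken from ωB97M-V/def2-TZVP, which on the same geometries gives -56.5 kcal/mol.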